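What sits on the reacting atoms here? You have the whole step in front of you: `O=[C:6]1[CH2:8][C@@:7](C2OCCO2)(C(F)(F)F)[O:4]1>>O=[C:6]=[O:4].FC(F)(F)[C:7](C1OCCO1)=[CH2:8]`. C7 carries a trifluoromethyl group and a dioxolane ring, joined through the ring carbon that stands between the two ring oxygens. C8, next to it, is a methylene carbon, and C6 carries a carbonyl oxygen. As drawn, from left to right, this step is a loss of carbon dioxide from a beta-lactone ([2+2] cycloreversion to an alkene).

On the left you see one molecule, `O=[C:6]1[CH2:8][C@@:7](C2OCCO2)(C(F)(F)F)[O:4]1`, and its lactone ring has four ring atoms. On the right you see two molecules: `O=[C:6]=[O:4]`, which is carbon dioxide, and `[CH2:8]=[C:7](C1OCCO1)C(F)(F)F`, an alkene with a methylene end. Which bonds are gone? Two bonds break: C8-C6 and C7-O4. Which bonds are new? Neither product has a bond between atoms that are unbonded in the reactant. What you find on the product side are two double bonds. C8-C7 rises to a double bond, and this is the alkene's double bond. O4-C6 rises to a double bond, and C6 then has two carbon-oxygen double bonds, one to O4 and one to the carbonyl oxygen. Where do the ring atoms end up? C6 and O4 leave in carbon dioxide, C7 and C8 in the alkene. And the stereocentre at C7? In the alkene, C7 is a doubly bonded carbon, and the drawing gives it no stereocentre.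

The class is one in which one molecule becomes two; each reaction energy is the difference between the separate, relaxed molecules of the two sides: what the product side has, less what the reactant side has; the level is B3LYP-D3(BJ)/def2-SVP in the gas phase, for geometries and harmonic frequencies too. This step has an electronic reaction energy of -7.2 kcal/mol; with zero-point energy it stands at -9.8 kcal/mol: a correction of -2.6 kcal/mol. Zero-point energy is what vibrations hold even at absolute zero; two molecules made from one have fewer vibrations together than the one had. Taking every class together, over 8,144 computed steps in which one molecule becomes two, none larger than 24 non-hydrogen atoms, the corrections have their median at -3.8 kcal/mol; -5.0 kcal/mol to -2.4 kcal/mol holds four in five; without a class to go by, the estimate is the electronic reaction energy less 3.8 kcal/mol, give or take 1.4 kcal/mol. Among 172 counted steps of this class the median correction is -2.6 kcal/mol; -3.2 kcal/mol to -2.3 kcal/mol holds four in five; this step lies inside that range. The reaction energy with zero-point energy of a further step of this class is estimated by its electronic reaction energy less 2.6 kcal/mol, the margin being 0.6 kcal/mol (how far that range reaches from its median); such a margin covers the correction alone and says nothing of how accurate either reaction energy is. On this step, by the count of molecules alone, -7.2 kcal/mol less 3.8 kcal/mol gives -11.0 kcal/mol, 1.2 kcal/mol from the computed -9.8 kcal/mol: inside the count's margin of 1.4 kcal/mol. With the class's median, -7.2 kcal/mol less 2.6 kcal/mol, the estimate for this step, -9.8 kcal/mol, meets the computed value to the tenth; the nearer estimate is the class's.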